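`C[Si](C)(C)/[CH:4]=[CH:1]\C.C[C:8](=[O:5])[O:9][OH:3]>>C[Si](C)(C)[C@H:4]1[C@@H:1](C)[O:3]1.C[C:8]([OH:5])=[O:9]`

`C/[CH:1]=[CH:4]\OC(F)(F)F.C[C:8](=[O:5])[O:9][OH:3]>>C[C@@H:1]1[C@H:4](OC(F)(F)F)[O:3]1.C[C:8]([OH:5])=[O:9]`

One class holds both reactions shown: taken from left to right as drawn, either one is an epoxidation of an alkene by a peracid (the Prilezhaev reaction).

The single change between the two structures is the group on C4: a trimethylsilyl group in the trimethylsilyl member, a trifluoromethoxy group in the trifluoromethoxy member. On the left-hand side of each reaction stand two molecules: an alkene with a C1-C4 double bond and a methyl group on C1, and peracetic acid, in which C8 carries the carbonyl oxygen O5 and also O9, while O9 is bonded to O3, which bears H3. On the right-hand side stand an epoxide, a three-membered ring of C1, C4 and O3, and acetic acid. In both reactions three bonds are new on the right-hand side: C1-O3, C4-O3 and H3-O5. Two are gone: O3-O9 and O3-H3. As drawn, C1-C4 drops to a single bond, C8-O5 drops to a single bond, and O9-C8 rises to a double bond. The changed group sits directly on C4, one of the atoms whose bonds change: on an alkene carbon at the left, on a ring carbon at the right. Its attached atom is silicon in the trimethylsilyl member and oxygen in the trifluoromethoxy member.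

What is compared throughout is the electronic reaction energy in the gas phase; right-hand side less left-hand side, taken between the separate, relaxed molecules of the two sides: that is either member's reaction energy; two reaction energies within 1.0 kcal/mol of each other are too close to call; otherwise the more negative one is named as the lower; the four numbers rest on the structures optimised at B3LYP-D3(BJ)/def2-SVP. The reaction energies at B3LYP-D3(BJ)/def2-SVP are -46.4 kcal/mol (the trimethylsilyl member) and -50.9 kcal/mol (the trifluoromethoxy member); the two differ by 4.5 kcal/mol, with the trifluoromethoxy member the lower. The trimethylsilyl member has a reaction energy of -43.8 kcal/mol at B3LYP-D3(BJ)/def2-TZVP, the trifluoromethoxy member one of -48.1 kcal/mol; the difference comes to 4.3 kcal/mol, and the lower value belongs to the trifluoromethoxy member. Run the trifluoromethoxy member's reaction forwards and the trimethylsilyl member's backwards, on paper: the energy of that exchange is the trifluoromethoxy member's reaction energy less the trimethylsilyl member's. As the level changes, the trimethylsilyl member's reaction energy shifts by +2.6 kcal/mol, the trifluoromethoxy member's by +2.8 kcal/mol; that takes the difference from -4.5 kcal/mol to -4.3 kcal/mol: a change of 0.2 kcal/mol. Within the class (756 counted pairs from 492 reactions), signs aside, the median is 2.8 kcal/mol for a reaction energy's shift and 0.2 kcal/mol for a difference's change, and 0.5 kcal/mol bounds the change in eight pairs out of ten; ranking is possible at B3LYP-D3(BJ)/def2-SVP for 418 pairs: at B3LYP-D3(BJ)/def2-TZVP the ranking comes out the same in 401, opposite in none, too close to call in 17; the pairs counted for the class include this pair. If a further pair from the class is to be judged, the difference at B3LYP-D3(BJ)/def2-SVP serves as the estimate at B3LYP-D3(BJ)/def2-TZVP, to within 0.5 kcal/mol eight times out of ten; the lower member stays the lower in 401 of 418 pairs that can be ranked; single reaction energies are shifted at least twice as much, 2.8 kcal/mol against 0.2 kcal/mol in the median; the counts compare one setting with the other and give no verdict on either level. The rule, applied to this pair, misses by 0.2 kcal/mol, within the 0.5 kcal/mol allowed; at B3LYP-D3(BJ)/def2-SVP as at B3LYP-D3(BJ)/def2-TZVP, the lower reaction energy belongs to the trifluoromethoxy member.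

How often such an estimate holds was counted on some computed cases of the class; for further cases it may hold less often.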